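`COC[C:7](C)(C)[c:4]1[n:8][o:2][c:5](=O)[o:1]1`

Start with what sits on the reacting atoms as drawn: C7 carries two methyl groups and a methoxymethyl group, and its fourth bond goes to C4, a ring carbon. The step as drawn is `COC[C:7](C)(C)[c:4]1[n:8][o:2][c:5](=O)[o:1]1>>COC[C:7](C)(C)[N:8]=[C:4]=[O:1].O=[C:5]=[O:2]`. As drawn, from left to right, this step is a loss of carbon dioxide from a dioxazolone to an isocyanate (the Lossen type). What is the reactant? It is `COC[C:7](C)(C)[c:4]1[n:8][o:2][c:5](=O)[o:1]1`, a five-membered ring of two carbons, two oxygens and one nitrogen. Walk round the ring and you meet C4, N8, O2, C5 and O1 in turn, and C5 bears a carbonyl oxygen outside the ring. What stands on the other side? Two molecules: the isocyanate `COC[C:7](C)(C)[N:8]=[C:4]=[O:1]` and carbon dioxide `O=[C:5]=[O:2]`. Which bonds are gone? C7-C4 breaks, N8-O2 breaks and C5-O1 breaks. Which bond is new? C7-N8 forms: C7 passes from C4 to N8. Where do the ring atoms end up? C4-O1 rises to a double bond in the isocyanate. O2-C5 rises to a double bond, and C5 leaves with O2 and its carbonyl oxygen as carbon dioxide. N8 bears C7 and C4 as its two neighbours in the isocyanate. All energies are electronic energies in the gas phase; each reaction energy is taken between the separate, relaxed molecules of the two sides; both levels are run on one set of geometries, from B3LYP-D3(BJ)/def2-SVP. This step's reaction energy is -42.2 kcal/mol at B3LYP-D3(BJ)/def2-SVP and -39.1 kcal/mol at ωB97M-V/def2-TZVP, a shift of +3.1 kcal/mol. Within the class, over 256 counted steps, the same change of level shifts the reaction energy by +3.1 kcal/mol in the median, by +2.8 kcal/mol to +3.5 kcal/mol in eight of ten; among those counted, this step lies inside that span. For a further step in this class, the class's rule gives that step's reaction energy at ωB97M-V/def2-TZVP as the one at B3LYP-D3(BJ)/def2-SVP plus 3.1 kcal/mol; 0.4 kcal/mol is the margin, as far as that span reaches from the median; what the margin covers is the shift's spread among the counted steps, not the error of either level. On this step -42.2 kcal/mol plus 3.1 kcal/mol gives -39.1 kcal/mol, which is the value computed at ωB97M-V/def2-TZVP to the tenth.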